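Before any bond has started to change, the path stands at the ketone `c1coc(C[C:9](=[O:7])[CH2:2][SiH3:5])c1`, and it ends at the silyl enol ether `c1coc(C[C:9]([O:7][SiH3:5])=[CH2:2])c1`.

As drawn, from left to right, this step is a 1,3-shift of a silyl group from carbon to oxygen.

What sits on the reacting atoms in the reactant? The carbonyl carbon C9 holds O7 by a double bond and has two carbon neighbours. One of them is C2, a methylene carbon with two hydrogens, and C2 also holds the silicon atom Si5. Si5 bears three hydrogens, and C2 is its one other neighbour. The second carbon neighbour of C9 is an unlabelled methylene group, which links C9 to a furan ring.

What does that ring look like? It has five members, four carbons and one oxygen, and the linking methylene group is attached at a ring carbon next to the ring oxygen. The ring and its linking methylene group are drawn alike on both sides of the reaction.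

Which bonds are made and broken? Si5-O7 forms, a new bond between the silicon atom and the carbonyl oxygen. Si5-C2 breaks. The drawing has one bond of each kind, and both belong to Si5.

What becomes of the bonds between those two ends? In the reactant the reacting atoms form the chain Si5, C2, C9, O7. With the silyl group moved from C2 to O7, C2-C9 rises to a double bond and C9-O7 drops to a single bond.

What does the product carry at the same atoms? C2 is now a methylene end, with its two hydrogens and C9 as its one other neighbour. C9 holds C2, O7 and the methylene group that leads to the furan ring. O7 joins C9 to Si5, and Si5 keeps its three hydrogens.

Does anything else move? Every hydrogen stays on the atom that bears it in the reactant, and the silyl group is the one group that changes its place. Both molecules are neutral, and neither is drawn with a formal charge on any atom.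

At B3LYP-D3(BJ)/def2-SVP in the gas phase: electronic energies, counted from the minimum at the reactant end of the path; a bond's progress is the share made of its change in Wiberg bond order between the path's two ends. This step's barrier is 32.5 kcal/mol and its reaction energy -4.9 kcal/mol. The saddle point in numbers: Si5-O7 1.93 Å (bond order 0.45) and Si5-C2 2.25 Å (bond order 0.41).

On the mean the two forming and breaking bonds have come 55% of their way at the saddle point; the 171 steps of its class computed alike show a median of 54%, eight of ten between 52% and 55%: this step lies at the upper edge of that span, within a point of its end. Cut in two at their median reaction energy, -7.8 kcal/mol, these steps part so: the more downhill half has its saddle points at a median of 53%, the other half at 55%: in this class the bonds have come less far at the saddle points of the more downhill steps; this step is of the less downhill half. Over 167 classes computed alike the classes' saddle points lie at a median of 26% in the most downhill third of the classes, by their median reaction energies (-107.9 kcal/mol to -35.0 kcal/mol), of 39% in the middle third and of 51% in the third at the uphill end (-7.8 kcal/mol to +38.4 kcal/mol); this step's class, at -7.8 kcal/mol, stands in the last third; for related steps textbooks know this direction, the more downhill the earlier the saddle point, as the Hammond postulate. In this step's class the bonds have come within 2 points of the class's median in eight of ten or more of the steps: so much to allow for on a next step of the class; less far the more downhill that next step is.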